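`C/[N+:8]([O-:9])=[CH:2]/c1cccc(C(F)(F)F)c1.FC(F)(F)[C:1]#[CH:3]`

Five atoms make up the ring in which the bonds change: C2, N8 and O9 from one partner, C1 and C3 from the other. The reaction, as drawn, runs `C/[N+:8]([O-:9])=[CH:2]/c1cccc(C(F)(F)F)c1.FC(F)(F)[C:1]#[CH:3]>>C[N:8]1[O:9][CH:3]=[C:1](C(F)(F)F)[C@H:2]1c1cccc(C(F)(F)F)c1`. As drawn, from left to right, this step is a 1,3-dipolar cycloaddition of a nitrone to an alkyne.

In the nitrone, C2 carries a hydrogen and an aryl ring with a trifluoromethyl group in the meta position, and C2 is double-bonded to N8. N8 bears a methyl group and a formal positive charge; O9, bonded to N8, bears a formal negative charge. In the alkyne, C1 carries a trifluoromethyl group and C3 a hydrogen, with a triple bond between the two atoms.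

As drawn, two bonds form. C2-C1 joins the carbon of the nitrone to the alkyne carbon with the trifluoromethyl group, and O9-C3 joins the oxygen of the nitrone to the alkyne carbon with the hydrogen. C2-N8 drops to a single bond. C1-C3 is triple in the alkyne and double in the drawn product, and the formal charges on N8 and O9 are gone there. The drawn product holds a ring with N8, O9, C3, C1 and C2 in sequence, and C2 is a stereocentre that keeps the aryl ring.

Energies and bond orders enter from here on. For what follows, energies are given in electronic energy at B3LYP-D3(BJ)/def2-SVP in the gas phase and a barrier is counted from the complex of the two partners, unless something else is named. Charges are IAO charges and bond orders are Wiberg bond orders in the IAO basis.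

Where along the path does the transition state lie? The transition state is reached at 41% of the stretch of the path in which the bonds change. How far have the bond changes come at that point? Judged by how far the bond changes have come at the transition state, 31% on average (under 40% early, over 60% late), the transition state is early; the per cent of the stretch says where it lies on the way, which is another measure. The path runs in one stage.

How high does the energy stand at the transition state? The calculation puts the climb at a 14.5 kcal/mol barrier at B3LYP-D3(BJ)/def2-SVP in the gas phase, in electronic energy, above the complex of the two partners. Beside that value stands a 16.5 kcal/mol barrier at ωB97M-V/def2-TZVP//B3LYP-D3(BJ)/def2-SVP in the gas phase, in electronic energy, above the complex of the two partners.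

Then the eye goes to C2 and C1, and to O9 and C3, the four atoms that carry the new bonds, each pair read by its length and its bond order. 50% into the stretch of the path in which the bonds change, the electronic energy at B3LYP-D3(BJ)/def2-SVP in the gas phase stands at 13.5 kcal/mol above the complex of the two partners; C2-C1 is 2.18 Å long (bond order 0.39), O9-C3 is 1.90 Å long (0.50). Then the same pairs, C2 with C1 and O9 with C3, are read once again. 98% into that stretch the energy stands at -30.3 kcal/mol; C2-C1 is 1.60 Å long (bond order 0.92), O9-C3 is 1.39 Å long (1.06). From the point at 98% of that stretch the energy has 13.0 kcal/mol yet to fall to the minimum at the product end of the path. The calculation finds a reaction energy of -43.3 kcal/mol at B3LYP-D3(BJ)/def2-SVP in the gas phase, in electronic energy, between the minima at the two ends of the path.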